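Let us put the step on the board: `CC[C@H:7]1[C:8](=O)[CH:5]=[C:4]1Cl>>CC/[CH:7]=[C:4](/Cl)[CH:5]=[C:8]=O`.

C8-C7 breaks, and this is the one bond that is lost. C8-C5 rises to a double bond, C4-C7 rises to a double bond, and C5-C4 drops to a single bond. We count four ring atoms in the reactant, C4, C5, C8 and C7, and in the product those four atoms stand in an open chain. The chlorine stays on C4 and the ethyl group stays on C7.

As drawn, from left to right, this step is an electrocyclic ring opening of a cyclobutenone to a vinylketene.

What do we want to know about this step? How high is its saddle point, and how far does that number differ from one level to another? And where do the two sides lie relative to each other?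

We locate the saddle point and the minima on both sides at B3LYP-D3(BJ)/def2-SVP, and every other level enters as a single point on those geometries. The level is B3LYP-D3(BJ)/def2-SVP in the gas phase and the energies are given in electronic energy, unless something else is named; a barrier is counted from the reactant at its lowest located minimum. For our saddle point, the calculation finds a barrier in electronic energy above the reactant at its lowest located minimum at B3LYP-D3(BJ)/def2-SVP in the gas phase that comes to 26.8 kcal/mol.

Now we keep the geometries as they stand and go through the names one at a time, functional by functional and basis set by basis set. We begin with the level nearest in name to the one we started from. There we write down a barrier in electronic energy above the reactant at its lowest located minimum at B3LYP/6-31G(d)//B3LYP-D3(BJ)/def2-SVP in the gas phase that comes to 26.7 kcal/mol. Keep that basis set and take another functional. The board then carries a barrier in electronic energy above the reactant at its lowest located minimum at M06-2X/6-31G(d)//B3LYP-D3(BJ)/def2-SVP in the gas phase that comes to 30.4 kcal/mol. A third functional comes with three basis sets. For the first of them we note a barrier in electronic energy above the reactant at its lowest located minimum at ωB97X-D/6-311+G(d,p)//B3LYP-D3(BJ)/def2-SVP in the gas phase that comes to 30.6 kcal/mol. Beside it goes a barrier in electronic energy above the reactant at its lowest located minimum at ωB97X-D/def2-SVP//B3LYP-D3(BJ)/def2-SVP in the gas phase that comes to 32.3 kcal/mol. The third basis set brings a barrier in electronic energy above the reactant at its lowest located minimum at ωB97X-D/def2-TZVP//B3LYP-D3(BJ)/def2-SVP in the gas phase that comes to 30.4 kcal/mol.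

Where do the two sides lie, then? We start again from the level of the geometries. The calculation puts the two sides at a reaction energy of -2.5 kcal/mol in electronic energy between the separate, relaxed molecules of the two sides at B3LYP-D3(BJ)/def2-SVP in the gas phase. In the same order of levels, the next entry is a reaction energy of -1.2 kcal/mol in electronic energy between the separate, relaxed molecules of the two sides at B3LYP/6-31G(d)//B3LYP-D3(BJ)/def2-SVP in the gas phase. Under it we write a reaction energy of 0.8 kcal/mol in electronic energy between the separate, relaxed molecules of the two sides at M06-2X/6-31G(d)//B3LYP-D3(BJ)/def2-SVP in the gas phase. Then comes a reaction energy of 1.1 kcal/mol in electronic energy between the separate, relaxed molecules of the two sides at ωB97X-D/6-311+G(d,p)//B3LYP-D3(BJ)/def2-SVP in the gas phase. The next line holds a reaction energy of 2.4 kcal/mol in electronic energy between the separate, relaxed molecules of the two sides at ωB97X-D/def2-SVP//B3LYP-D3(BJ)/def2-SVP in the gas phase. The closing entry in this column is a reaction energy of 0.2 kcal/mol in electronic energy between the separate, relaxed molecules of the two sides at ωB97X-D/def2-TZVP//B3LYP-D3(BJ)/def2-SVP in the gas phase.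

Back to the saddle point. How far does each single point stand from the barrier at the level of the geometries? We go down the board in the order we used. For the level nearest in name, set against B3LYP-D3(BJ)/def2-SVP, B3LYP/6-31G(d)//B3LYP-D3(BJ)/def2-SVP moves the barrier, counted from the reactant at its lowest located minimum, by 0.2 kcal/mol, which counts as about the same, both in electronic energy in the gas phase. Taking the second functional, set against B3LYP-D3(BJ)/def2-SVP, M06-2X/6-31G(d)//B3LYP-D3(BJ)/def2-SVP raises the barrier, counted from the reactant at its lowest located minimum, by 3.6 kcal/mol, both in electronic energy in the gas phase. With the third functional and its first basis set, set against B3LYP-D3(BJ)/def2-SVP, ωB97X-D/6-311+G(d,p)//B3LYP-D3(BJ)/def2-SVP raises the barrier, counted from the reactant at its lowest located minimum, by 3.8 kcal/mol, both in electronic energy in the gas phase. On the next line, set against B3LYP-D3(BJ)/def2-SVP, ωB97X-D/def2-SVP//B3LYP-D3(BJ)/def2-SVP raises the barrier, counted from the reactant at its lowest located minimum, by 5.4 kcal/mol, both in electronic energy in the gas phase. And on the closing line of the board, set against B3LYP-D3(BJ)/def2-SVP, ωB97X-D/def2-TZVP//B3LYP-D3(BJ)/def2-SVP raises the barrier, counted from the reactant at its lowest located minimum, by 3.6 kcal/mol, both in electronic energy in the gas phase.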